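Look at the reaction as drawn, and at the groups on its reacting atoms: `C/[N:7]=[N+:8](\C)[N-:3]C.C[C:9]#[C:5]C>>C[N:7]1[N:8](C)[N:3](C)[C:5](C)=[C:9]1C`. As drawn, from left to right, this step is a 1,3-dipolar cycloaddition of an azimine to an alkyne. What do you find on the left? The azimine is an open chain of three nitrogens, N7, N8 and N3, and each of them carries one methyl group. N7 is joined to N8 by a double bond and N8 to N3 by a single bond; N8 bears a formal positive charge and N3 a formal negative charge. Its partner is the alkyne, with a triple bond between C9 and C5 and one methyl group on each of these two carbons. And on the right? You see one neutral molecule, a five-membered ring of N7, N8, N3, C5 and C9, with a methyl group on every ring atom and a double bond between C5 and C9. Which bonds are new? There are two: N7-C9 forms, and N3-C5 forms. Which are gone? No pair of atoms loses its link entirely. N7-N8 drops to a single bond, and the triple bond of the alkyne is gone, with its two carbons now in the ring. The formal charges on N8 and N3 are gone as well.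

One set of geometries, optimised at B3LYP-D3(BJ)/def2-SVP, serves both levels; all energies are electronic energies in the gas phase; a reaction energy is the difference between the separate, relaxed molecules of the two sides. The reaction energy of this step is -51.2 kcal/mol at B3LYP-D3(BJ)/def2-SVP, -43.4 kcal/mol at B3LYP-D3(BJ)/def2-TZVP: the reaction energy shifts by +7.8 kcal/mol. In this class, with 413 steps counted, the median shift is +9.5 kcal/mol and eight of ten fall between +7.8 kcal/mol and +11.4 kcal/mol; this step is among those counted and lies at the lower end of that span. On a further step of the class, add 9.5 kcal/mol to its reaction energy at B3LYP-D3(BJ)/def2-SVP to estimate the one at B3LYP-D3(BJ)/def2-TZVP, give or take 1.9 kcal/mol (how far that span reaches from its median); what the margin covers is the shift's spread among the counted steps, not the error of either level. Applied to this step, the rule turns -51.2 kcal/mol into -41.7 kcal/mol (plus 9.5 kcal/mol); the value computed at B3LYP-D3(BJ)/def2-TZVP is -43.4 kcal/mol; the difference, 1.7 kcal/mol, is inside the margin.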